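The reactant side shows a nitro-substituted benzene ring joined to the one saturated carbon of a five-membered diene ring, and that carbon also carries a hydrogen. In the product the hydrogen sits on the neighbouring ring carbon. The labelled reaction is `O=[N+]([O-])c1cccc([C@H:4]2[CH:5]=[CH:1][CH:9]=[CH:3]2)c1>>O=[N+]([O-])c1cccc([C:4]2=[CH:5][CH:1]=[CH:9][CH2:3]2)c1`. H4-C4 breaks and H4-C3 forms.

Reactant end of the path, transition state, product end: in that order, the named atoms' IAO charges, at B3LYP-D3(BJ)/def2-SVP, in e: H4 0.16, 0.26, 0.16; C4 -0.12, -0.07, -0.01; C5 -0.15, -0.20, -0.14; C1 -0.15, -0.15, -0.15; C9 -0.15, -0.19, -0.13; C3 -0.15, -0.19, -0.25.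

H4 is the hydrogen that leaves the aryl-bearing carbon C4 of the five-membered ring and ends on C3, the ring carbon next to it. For this atom the calculation finds that H4 is more positive at the transition state than at either end of the path: by 0.10 e than at the reactant end, by 0.10 e than at the product end. Summed without regard to sign, the charge on the named atoms is larger at the transition state than at either end of the path.

Once more in the order reactant end of the path, transition state, product end, the bonds that change have these Wiberg orders (IAO basis, at B3LYP-D3(BJ)/def2-SVP): H4-C3 0.01, 0.40, 0.92; H4-C4 0.90, 0.46, 0.00; C4-C5 1.01, 1.29, 1.68; C1-C9 1.12, 1.41, 1.79; C5-C1 1.82, 1.50, 1.15; C9-C3 1.82, 1.41, 1.04.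

H4-C4 and H4-C3 share the same hydrogen, and C4 and C3 are direct neighbours in the five-membered ring. The synchronicity at the transition state is 0.94: it is counted only over the bonds that form or break (H4-C3 and H4-C4), not over those that only change their order, and 1 would mean that all of them have gone through the same share of their change in bond order. H4-C3 makes up 59% of the stretching of the two forming and breaking bonds in the transition state's imaginary mode (1181i cm-1): the largest share.

The nitro group and its benzene ring are drawn the same on both sides of the arrow, and the aryl group stays bonded to C4 throughout. For the passage of H4 across the ring edge, the computed result is a barrier in electronic energy above the reactant at its lowest located minimum at ωB97M-V/def2-TZVP//B3LYP-D3(BJ)/def2-SVP in the gas phase that comes to 24.6 kcal/mol.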